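`O=c1o[cH:8][cH:4][cH:6][c:5]1C(F)(F)F.[CH:1]#[CH:3]>>O=C1O[C@H:8]2[CH:4]=[CH:6][C@:5]1(C(F)(F)F)[CH:1]=[CH:3]2`

`O=c1o[cH:8][cH:4][cH:6][c:5]1C(F)(F)F.Br[C:1]#[CH:3]>>O=C1O[C@@H:8]2[CH:4]=[CH:6][C@@:5]1(C(F)(F)F)[C:1](Br)=[CH:3]2`

Each of the two reactions drawn here, read from left to right, is a Diels-Alder reaction of a 2-pyrone with an alkyne.

Common to the hydrogen member and the bromo member is the pyrone, a six-membered ring that holds one ring oxygen and a carbonyl carbon bonded to it. Its diene is the carbon chain C5, C6, C4, C8: C5 bears a trifluoromethyl group and is bonded to the carbonyl carbon, while C8 bears a hydrogen and is bonded to the ring oxygen. The partner in each reaction is an alkyne with the triple bond C1-C3. In both members two bonds form, C5-C1 and C8-C3, and no bond breaks. C6-C4 rises to a double bond, and C5-C6 and C4-C8 each drop to a single bond. The one group that differs stands on C1: a hydrogen atom in the hydrogen member, a bromine atom in the bromo member. That group therefore sits directly on an atom that gains a bond, while C3 carries a hydrogen in both members. Each product is a bridged lactone with C5 and C8 as its bridgeheads, joined by three bridges: C6-C4, the alkene C1-C3, and the carbonyl carbon with the ring oxygen.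

Both media are asked on one set of geometries, optimised in the gas phase; a barrier means, for both members, the height above the separated molecules; a gap is called only where it is larger than 1.0 kcal/mol; electronic energy and the level B3LYP-D3(BJ)/def2-SVP hold for every barrier here. In the gas phase the calculation gives 17.9 kcal/mol for the hydrogen member and 20.5 kcal/mol for the bromo member, a gap of 2.6 kcal/mol with the hydrogen member as the lower. The barriers in a conductor-like polarizable continuum model of toluene are 18.8 kcal/mol for the hydrogen member and 20.8 kcal/mol for the bromo member; the hydrogen member's is the lower by 2.0 kcal/mol. Set against the gas phase, the conductor-like model of toluene moves the hydrogen member's barrier by +0.9 kcal/mol and the bromo member's by +0.3 kcal/mol; the bromo member's barrier less the hydrogen member's makes a gap of +2.6 kcal/mol before the change and of +2.0 kcal/mol after, a move of 0.6 kcal/mol. For the 533 pairs counted in this class, which 315 reactions make up, a single barrier moves by a median of 0.7 kcal/mol, the gap of a pair by a median of 0.2 kcal/mol, signs left aside; eight of ten gaps keep within 0.5 kcal/mol; 344 of the pairs have a gap that is called in the gas phase: in the conductor-like model of toluene the order is kept in 320 of these, turned round in none and too close to call in 24; the count holds this pair too. For a further pair of this class, what the gap is in the gas phase serves as the estimate in the conductor-like model of toluene, and 0.5 kcal/mol is what eight of ten keep within; a single barrier is another matter: its median move, 0.7 kcal/mol, is at least twice the gap's, 0.2 kcal/mol; how true the continuum model is lies outside these numbers. Here the gap moves by 0.6 kcal/mol and so lies beyond the 0.5 kcal/mol that eight of ten keep; the order of the two holds, with the hydrogen member the lower in the gas phase as in the conductor-like model of toluene.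

How often such an estimate holds was counted on some computed cases of the class; for further cases it may hold less often.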